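Exam question: which bonds does the step `C/[N+:2]([CH2-:1])=[CH:4]\[C:8](C)=O.C[C:6]#[CH:9]>>C[N:2]1[CH2:1][C:6](C)=[CH:9][C@@H:4]1[C:8](C)=O` make and which does it break, and what does the calculation give for it?

The bonds to be made are C4-C9 and C1-C6, and the drawing shows no bond that breaks. The step drawn here, read from left to right, is a 1,3-dipolar cycloaddition of an azomethine ylide to an alkyne.

The ylide `[CH2-:1]/[N+:2](C)=[CH:4]/[C:8](C)=O` is an open chain through C1, N2 and C4. C1 is a methylene carbon with a formal negative charge. N2 has a formal positive charge, bears a methyl group and is joined to C4 by a double bond. C4 carries one hydrogen and an acetyl group, whose carbonyl carbon is C8. The alkyne `[CH:9]#[C:6]C` is propyne: C6 bears a methyl group and C9 bears the terminal hydrogen. The new bond C1-C6 joins the methylene carbon to the methyl-bearing alkyne carbon, and the new bond C4-C9 joins the acetyl-bearing carbon to the hydrogen-bearing alkyne carbon. C9-C6 drops from a triple to a double bond. The product `C[C:8](=O)[C@H:4]1[CH:9]=[C:6](C)[CH2:1][N:2]1C` is a single molecule with a five-membered ring of N2, C1, C6, C9 and C4. Its nitrogen N2 is neutral, with three single bonds, and neither formal charge remains. C4 is now a stereocentre, drawn as one configuration.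

A reaction energy is the difference between the separate, relaxed molecules of the two sides; the two levels differ in how the energy is computed, not in the structures: the geometries are those of B3LYP-D3(BJ)/def2-SVP; the comparison is of electronic energies in the gas phase. For this step the calculation gives a reaction energy of -70.0 kcal/mol at B3LYP-D3(BJ)/def2-SVP and of -74.3 kcal/mol at ωB97M-V/def2-TZVP; that is a shift of -4.3 kcal/mol. For this class (482 counted steps), the median shift is -3.8 kcal/mol, with eight of ten between -5.5 kcal/mol and -1.4 kcal/mol; among those counted, this step lies inside that span. Given a further step of the class, its reaction energy at B3LYP-D3(BJ)/def2-SVP less 3.8 kcal/mol stands for the one at ωB97M-V/def2-TZVP, usually to within 2.4 kcal/mol, as far as that span reaches from the median; that margin is on the change of level alone. Applied to this step, the rule turns -70.0 kcal/mol into -73.8 kcal/mol (less 3.8 kcal/mol), where ωB97M-V/def2-TZVP gives -74.3 kcal/mol; the two values lie 0.5 kcal/mol apart, inside the margin.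

How often such an estimate holds was counted on some computed cases of the class; for further cases it may hold less often.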